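Start with the groups at the reacting atoms, read straight off the drawing: `COC(=O)[c:9]1c(=O)o[cH:2][cH:6][cH:7]1.CS[C:8](C)=[CH2:5]>>COC(=O)[C@:9]12C(=O)O[C@H:2]([CH:6]=[CH:7]1)[CH2:5][C@:8]2(C)SC`. The step drawn here, read from left to right, is a Diels-Alder reaction of a 2-pyrone with an alkene.

In the pyrone `COC(=O)[c:9]1[cH:7][cH:6][cH:2]oc1=O`, a six-membered ring of five carbons and one oxygen, C9 carries the ester group and is bonded to the lactone carbonyl carbon and to C7. C2 carries one hydrogen and is bonded to the ring oxygen and to C6. C6 and C7 carry one hydrogen each and link C2 to C9. Written with localised double bonds, the ring holds its diene in C9, C7, C6 and C2. In the alkene `[CH2:5]=[C:8](C)SC`, C8 carries a methyl group and a methylthio group, and C5 is an unsubstituted methylene end.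

Two bonds form: C9-C8 joins the ester-bearing carbon to the sulfur-bearing carbon, and C2-C5 joins the oxygen-bearing ring carbon to the methylene end. C9-C7 drops to a single bond, C6-C2 drops to a single bond, C8-C5 drops to a single bond, and C7-C6 rises to a double bond.

New in `COC(=O)[C@:9]12[CH:7]=[CH:6][C@H:2]([CH2:5][C@:8]1(C)SC)OC2=O` is a six-membered carbocycle through C9, C7, C6, C2, C5 and C8. The molecule is bicyclic, with the lactone as one bridge between C9 and C2. C9 now bears the ester group, the lactone carbonyl carbon, C7 and C8. C8 bears the methyl group, the methylthio group, C5 and C9. C2 bears its hydrogen, the ring oxygen, C6 and C5. C5 is a methylene between C2 and C8.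

On geometries from B3LYP-D3(BJ)/def2-SVP throughout: electronic energies in the gas phase, with barriers from the separated molecules. The barrier of this step: 19.7 kcal/mol at B3LYP/def2-SVP; 6.1 kcal/mol at B3LYP-D3(BJ)/def2-SVP; the move, -13.6 kcal/mol. Its class, 180 steps computed alike, has a median of -12.4 kcal/mol for that change, with eight of ten from -13.5 kcal/mol to -11.0 kcal/mol: this step lies under the lower end of that span. What to allow for on a next step of this class computed alike: 1.4 kcal/mol around the barrier at B3LYP/def2-SVP with the class's median added, as in eight of ten or more of these steps. Taken as it is, this step's barrier at B3LYP/def2-SVP misses the one at B3LYP-D3(BJ)/def2-SVP by 13.6 kcal/mol; the sum with the median, 7.3 kcal/mol, is 1.2 kcal/mol off, within the allowance; the allowance is the greater distance from the median to an end of the span, so a step past the end nearer the median may still lie within it. This step belongs to the 180 steps counted.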